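`C/[N+:4]([O-:5])=[CH:6]/c1ccc(F)cc1.[CH2:7]=[CH2:1]>>C[N:4]1[O:5][CH2:1][CH2:7][C@H:6]1c1ccc(F)cc1`

`C/[CH:6]=[N+:4](/C)[O-:5].[CH2:7]=[CH2:1]>>C[C@H:6]1[N:4](C)[O:5][CH2:1][CH2:7]1`

The two reactions shown share their class: either one, taken from left to right as drawn, is a 1,3-dipolar cycloaddition of a nitrone to an alkene.

The two reactions differ at a single position: the group on C6 is a 4-fluorophenyl ring in the 4-fluorophenyl member and a methyl group in the methyl member. On the left-hand side of each reaction stand two separate molecules: ethene, with its double bond C7-C1, and a nitrone, in which C6 is doubly bonded to N4, N4 carries a formal positive charge and a methyl group, and O5, bonded to N4, carries a formal negative charge. On the right-hand side stands one neutral molecule, a five-membered ring with the atom sequence N4, O5, C1, C7, C6. Two new bonds are present there: C6-C7 forms, and O5-C1 forms. The bond C6-N4 drops to a single bond, and C7-C1 drops to a single bond. The formal charges on N4 and O5 are gone. In each member the changed group sits directly on C6, an atom whose bonds change: on the left-hand side at the carbon end of the double bond to N4, on the right-hand side on the ring carbon bonded to N4 and C7. In the 4-fluorophenyl member the fluorine stands on the aryl carbon opposite the one attached to C6.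

Lower means further towards the negative; at 1.0 kcal/mol or less apart, two reaction energies are too close to call; for both members the reaction energy is taken between the separate, relaxed molecules of the two sides, right-hand side less left-hand side; only the level changes; the reaction energies stay electronic and in the gas phase; the structures of reactants and products were optimised once, at B3LYP-D3(BJ)/def2-SVP, and both levels use them. Taken at B3LYP/def2-SVP, the reaction energy is -20.2 kcal/mol in the 4-fluorophenyl member's case and -25.2 kcal/mol in the methyl member's; the difference comes to 5.0 kcal/mol, and the lower value belongs to the methyl member. At B3LYP-D3(BJ)/def2-SVP the 4-fluorophenyl member shows a reaction energy of -26.0 kcal/mol, the methyl member one of -30.0 kcal/mol: a difference of 4.0 kcal/mol, and the methyl member lies lower. On paper, the methyl member's reaction forwards and the 4-fluorophenyl member's backwards add up to an exchange, whose energy is the methyl member's reaction energy less the 4-fluorophenyl member's. On going from B3LYP/def2-SVP to B3LYP-D3(BJ)/def2-SVP the reaction energy of the 4-fluorophenyl member shifts by -5.8 kcal/mol, the one of the methyl member by -4.8 kcal/mol: the difference goes from -5.0 kcal/mol to -4.0 kcal/mol, a change of 1.0 kcal/mol. The count for this class covers 542 pairs built from 654 reactions: this change of level shifts a reaction energy by 7.2 kcal/mol and the difference within a pair by 0.6 kcal/mol, median sizes; in eight pairs out of ten the difference changes by at most 1.2 kcal/mol; for the 382 pairs that can be ranked at B3LYP/def2-SVP, the ranking at B3LYP-D3(BJ)/def2-SVP is the same in 344, reversed in 2 and too close to call in 36; the pairs counted for the class include this pair. If a pair is a new one of this class, estimate the difference at B3LYP-D3(BJ)/def2-SVP by the one at B3LYP/def2-SVP; eight times out of ten the two lie within 1.2 kcal/mol; in 344 of the 382 ranked pairs the lower member stays the same; single reaction energies are shifted at least twice as much, 7.2 kcal/mol against 0.6 kcal/mol in the median; the counts compare one setting with the other and give no verdict on either level. For this pair the rule is off by 1.0 kcal/mol, a miss within the 1.2 kcal/mol that covers eight pairs in ten; at B3LYP/def2-SVP as at B3LYP-D3(BJ)/def2-SVP, the lower reaction energy belongs to the methyl member.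

How often such an estimate holds was counted on some computed cases of the class; for further cases it may hold less often.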